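`C[N:6](C)Cc1ccc(F)cc1.[CH3:1][F:2]`

As drawn, the reacting nitrogen N6 carries two methyl groups and a benzyl group with a fluorine at the para position of its ring, while the reacting carbon C1 is a methyl carbon bearing F2 and three hydrogens. The full step is `C[N:6](C)Cc1ccc(F)cc1.[CH3:1][F:2]>>C[N+:6](C)(Cc1ccc(F)cc1)[CH3:1].[F-:2]`. Read from left to right, N6-C1 forms and C1-F2 breaks. Two neutral molecules stand on the left; a cation with four carbons on N6 and a free fluoride ion stand on the right. As drawn, from left to right, this step is a Menshutkin reaction (an amine with an alkyl halide).

How high should the barrier be, and where should the step end, judged from these structures alone? The forecaster pictured the lone pair of N6 attacking C1 from the back side. It judged the methyl carbon to be open to that attack. The forecaster assumed that the fluorine on the ring would weaken the donor strength of the nitrogen only slightly. It concluded that the leaving group would decide the matter. The forecaster reasoned that the carbon-fluorine bond was short and strong. It argued that the departing fluorine would carry a large fraction of a negative charge in the transition state. The forecaster thought the continuum would stabilise the small anion incompletely. It expected a barrier above those of the heavier methyl halides. The forecaster reasoned that the cost of breaking the carbon-fluorine bond would offset the gain from the new nitrogen-carbon bond and from solvating the ions. It expected the step to end uphill.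

For the numbers that follow, energies are given in electronic energy at ωB97M-V/def2-TZVP//B3LYP-D3(BJ)/ma-def2-SVP (with p functions on hydrogen) in a conductor-like polarizable continuum model of acetonitrile, unless something else is named, and a barrier is counted from the separated molecules; the geometries were optimised in that medium too. At the saddle point the calculation finds a 20.8 kcal/mol barrier in electronic energy above the separated molecules at ωB97M-V/def2-TZVP//B3LYP-D3(BJ)/ma-def2-SVP (with p functions on hydrogen) in a conductor-like polarizable continuum model of acetonitrile. The blind forecast of 37.0 kcal/mol for the barrier in electronic energy above the separated molecules at ωB97M-V/def2-TZVP//B3LYP-D3(BJ)/ma-def2-SVP (with p functions on hydrogen) in a conductor-like polarizable continuum model of acetonitrile lies 16.2 kcal/mol over the calculated value.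

That figure is one of several correct answers for the same saddle point. The first correction leads to a 22.4 kcal/mol barrier in electronic energy with zero-point energy above the separated molecules at ωB97M-V/def2-TZVP//B3LYP-D3(BJ)/ma-def2-SVP (with p functions on hydrogen) in a conductor-like polarizable continuum model of acetonitrile. Next comes a 22.0 kcal/mol barrier in enthalpy above the separated molecules at ωB97M-V/def2-TZVP//B3LYP-D3(BJ)/ma-def2-SVP (with p functions on hydrogen) in a conductor-like polarizable continuum model of acetonitrile. The free energy of activation is the difference in Gibbs free energy between the transition state and the starting state, the quantity that enters a rate expression. The harmonic treatment gives a 33.5 kcal/mol barrier in free energy (harmonic, 1 atm) above the separated molecules at ωB97M-V/def2-TZVP//B3LYP-D3(BJ)/ma-def2-SVP (with p functions on hydrogen) in a conductor-like polarizable continuum model of acetonitrile. A change in the treatment of the low modes gives a 33.7 kcal/mol barrier in free energy (low modes after Grimme, 1 atm) above the separated molecules at ωB97M-V/def2-TZVP//B3LYP-D3(BJ)/ma-def2-SVP (with p functions on hydrogen) in a conductor-like polarizable continuum model of acetonitrile. A change of standard state then yields a 31.8 kcal/mol barrier in free energy (low modes after Grimme, 1 M) above the separated molecules at ωB97M-V/def2-TZVP//B3LYP-D3(BJ)/ma-def2-SVP (with p functions on hydrogen) in a conductor-like polarizable continuum model of acetonitrile. Its harmonic counterpart is a 31.6 kcal/mol barrier in free energy (harmonic, 1 M) above the separated molecules at ωB97M-V/def2-TZVP//B3LYP-D3(BJ)/ma-def2-SVP (with p functions on hydrogen) in a conductor-like polarizable continuum model of acetonitrile.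

So far every count has begun at the separated molecules. The two partners also form a complex at the reactant end of the path, and this minimum is a starting point of its own. Counted from there, the saddle point stands at a 21.7 kcal/mol barrier in electronic energy above the complex of the two partners at ωB97M-V/def2-TZVP//B3LYP-D3(BJ)/ma-def2-SVP (with p functions on hydrogen) in a conductor-like polarizable continuum model of acetonitrile. The same complex serves as the zero for a 26.3 kcal/mol barrier in free energy (harmonic, 1 atm) above the complex of the two partners at ωB97M-V/def2-TZVP//B3LYP-D3(BJ)/ma-def2-SVP (with p functions on hydrogen) in a conductor-like polarizable continuum model of acetonitrile. With the low modes treated after Grimme, the complex gives a 24.7 kcal/mol barrier in free energy (low modes after Grimme, 1 atm) above the complex of the two partners at ωB97M-V/def2-TZVP//B3LYP-D3(BJ)/ma-def2-SVP (with p functions on hydrogen) in a conductor-like polarizable continuum model of acetonitrile.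

There remains the place where the step leads. The path has a reaction energy of 0.3 kcal/mol in electronic energy between the minima at the two ends of the path at ωB97M-V/def2-TZVP//B3LYP-D3(BJ)/ma-def2-SVP (with p functions on hydrogen) in a conductor-like polarizable continuum model of acetonitrile. The same path shows a reaction energy of -9.5 kcal/mol in electronic energy between the minima at the two ends of the path at B3LYP-D3(BJ)/ma-def2-SVP (with p functions on hydrogen) in a conductor-like polarizable continuum model of acetonitrile. The two sides show a reaction energy of 3.5 kcal/mol in electronic energy between the separate, relaxed molecules of the two sides at ωB97M-V/def2-TZVP//B3LYP-D3(BJ)/ma-def2-SVP (with p functions on hydrogen) in a conductor-like polarizable continuum model of acetonitrile. The blind forecast of 6.0 kcal/mol for the reaction energy in electronic energy between the separate, relaxed molecules of the two sides at ωB97M-V/def2-TZVP//B3LYP-D3(BJ)/ma-def2-SVP (with p functions on hydrogen) in a conductor-like polarizable continuum model of acetonitrile lies 2.5 kcal/mol over the calculated value. The def2-TZVP basis has no diffuse functions, and so puts the fluoride ion too high in energy. B3LYP-D3(BJ)/ma-def2-SVP has them, and is the better guide here: it gives this step an electronic reaction energy of -9.5 kcal/mol between the two ends of the path, which is downhill, not uphill.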